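`CC(C)/[CH:4]=[S+:5]/[O-:6].CN(C)C(=O)[C:2]#[CH:1]`

An isopropyl group and a hydrogen sit on C4, the carbon doubly bonded to S5. S5 carries a positive formal charge and O6, bonded to it, a negative one. In the second molecule a dimethylamide group sits on C2 of the triple bond, and C1 at the other end bears a hydrogen. The step as drawn is `CC(C)/[CH:4]=[S+:5]/[O-:6].CN(C)C(=O)[C:2]#[CH:1]>>CC(C)[C@H:4]1[S:5][O:6][CH:1]=[C:2]1C(=O)N(C)C`.

Which bonds must change? C4-C2 and O6-C1 are the new bonds, and the product holds a ring of five atoms: C4, S5, O6, C1 and C2. C4-S5 drops to a single bond, C2-C1 is triple on the left and double on the right, and the formal charges are gone from the product as drawn.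

The step drawn here, read from left to right, is a 1,3-dipolar cycloaddition of a sulfine (a thiocarbonyl oxide) to an alkyne.

Where does the geometry come from? The saddle point and the minima on both sides of it were optimised at B3LYP-D3(BJ)/def2-SVP, and every other level is a single point on those geometries. The level is B3LYP-D3(BJ)/def2-SVP in the gas phase and the energies are given in electronic energy, unless something else is named; a barrier is counted from the separated molecules.

What does leaving that level do to the barrier of this one saddle point? Going from B3LYP-D3(BJ)/def2-SVP to B3LYP/6-31G(d)//B3LYP-D3(BJ)/def2-SVP, in electronic energy in the gas phase, raises the barrier, counted from the separated molecules, by 11.0 kcal/mol. The dispersion term comes next, on its own. At B3LYP-D3(BJ)/def2-SVP, in electronic energy, the D3(BJ) dispersion term lowers the barrier, counted from the separated molecules, by 10.3 kcal/mol.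

Two levels remain that share a functional and differ in basis set. Going from B3LYP-D3(BJ)/def2-SVP to M06-2X/6-31G(d)//B3LYP-D3(BJ)/def2-SVP, in electronic energy in the gas phase, raises the barrier, counted from the separated molecules, by 4.0 kcal/mol. With the second basis set, going from B3LYP-D3(BJ)/def2-SVP to M06-2X/def2-TZVP//B3LYP-D3(BJ)/def2-SVP, in electronic energy in the gas phase, raises the barrier, counted from the separated molecules, by 11.8 kcal/mol. For the remaining level, going from B3LYP-D3(BJ)/def2-SVP to PBE0-D3(BJ)/def2-SVP//B3LYP-D3(BJ)/def2-SVP, in electronic energy in the gas phase, moves the barrier, counted from the separated molecules, by 0.4 kcal/mol, which counts as about the same.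

How high does the barrier itself stand at each of them? On the geometries optimised at B3LYP-D3(BJ)/def2-SVP, the saddle point's and those of the minima on both sides, the barrier in electronic energy above the separated molecules in the gas phase comes to 5.3 kcal/mol at B3LYP-D3(BJ)/def2-SVP, 16.3 kcal/mol at B3LYP/6-31G(d), 15.6 kcal/mol at B3LYP/def2-SVP, 9.3 kcal/mol at M06-2X/6-31G(d), 17.1 kcal/mol at M06-2X/def2-TZVP and 4.9 kcal/mol at PBE0-D3(BJ)/def2-SVP.

What separates the two sides of the step, taken in the same order of levels? The calculation has a reaction energy in electronic energy between the separate, relaxed molecules of the two sides at B3LYP-D3(BJ)/def2-SVP in the gas phase that comes to -69.3 kcal/mol. Next stands a reaction energy in electronic energy between the separate, relaxed molecules of the two sides at B3LYP/6-31G(d)//B3LYP-D3(BJ)/def2-SVP in the gas phase that comes to -57.5 kcal/mol. Then comes a reaction energy in electronic energy between the separate, relaxed molecules of the two sides at B3LYP/def2-SVP//B3LYP-D3(BJ)/def2-SVP in the gas phase that comes to -59.6 kcal/mol. The series continues with a reaction energy in electronic energy between the separate, relaxed molecules of the two sides at M06-2X/6-31G(d)//B3LYP-D3(BJ)/def2-SVP in the gas phase that comes to -72.6 kcal/mol. After it stands a reaction energy in electronic energy between the separate, relaxed molecules of the two sides at M06-2X/def2-TZVP//B3LYP-D3(BJ)/def2-SVP in the gas phase that comes to -55.6 kcal/mol. The series closes with a reaction energy in electronic energy between the separate, relaxed molecules of the two sides at PBE0-D3(BJ)/def2-SVP//B3LYP-D3(BJ)/def2-SVP in the gas phase that comes to -76.6 kcal/mol.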